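In `CC(=O)[N-:8][N+:5](C)=[CH2:6].C1CC1[CH:7]=[CH2:9]>>CC(=O)[N:8]1[N:5](C)[CH2:6][C@@H:7](C2CC2)[CH2:9]1` the bonds to be made are C6-C7 and N8-C9, while C6-N5 and C7-C9 are the double bonds that each drop to a single bond. As drawn, from left to right, this step is a 1,3-dipolar cycloaddition of an azomethine imine to an alkene. The azomethine imine `[CH2:6]=[N+:5](C)[N-:8]C(C)=O` has three reacting heavy atoms in a row: C6, a methylene carbon, is double-bonded to N5, and N5 is singly bonded to N8. N5 carries a methyl group and the formal positive charge. N8 carries the formal negative charge and an acetyl group, attached through its carbonyl carbon. The alkene `[CH2:9]=[CH:7]C1CC1` has a terminal double bond between C7 and C9. C9 is a methylene carbon with two hydrogens and no other substituent. C7 bears one hydrogen and a cyclopropyl group, a three-membered ring attached through one of its carbons. The cyclopropyl ring and the acetyl group take part in no bond change. The two ends of the azomethine imine meet the two ends of the alkene: C6 attaches to C7, the substituted alkene carbon, in a new carbon-carbon bond, and N8 attaches to C9, the unsubstituted alkene carbon, in a new carbon-nitrogen bond. The transition state of this step is exo. The product `CC(=O)[N:8]1[CH2:9][C@H:7](C2CC2)[CH2:6][N:5]1C` has a new five-membered ring with two adjacent nitrogens and no formal charges; N8 bears the acetyl group, N5 the methyl group, and C7, now a stereocentre, the cyclopropyl group and one hydrogen. Gas phase, electronic energies, barriers from the separated molecules; the geometries come from B3LYP-D3(BJ)/def2-SVP. At B3LYP-D3(BJ)/def2-SVP this step's barrier is 6.9 kcal/mol, at ωB97M-V/def2-TZVP 11.1 kcal/mol: a move by +4.2 kcal/mol. Of its class 95 steps are computed alike: for them that move has a median of +5.7 kcal/mol, and eight of ten lie between +5.0 kcal/mol and +7.1 kcal/mol: this step lies under the lower end of that span. A next step of this class computed alike: its barrier at B3LYP-D3(BJ)/def2-SVP plus the class's median, give or take 1.4 kcal/mol, is what to expect at ωB97M-V/def2-TZVP: it held in eight of ten or more of these steps. On this step itself 6.9 kcal/mol with the median added gives 12.6 kcal/mol, 1.5 kcal/mol from the 11.1 kcal/mol at ωB97M-V/def2-TZVP: outside that allowance; with nothing added the two barriers lie 4.2 kcal/mol apart; this step is itself among the 95 steps counted.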